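`CCC[C:3]1=[C:9](C#N)[C:2](=[O:6])[C:1](=[O:7])[O:10]1`

The drawing puts a propyl group on C3 and a cyano group on C9: `CCC[C:3]1=[C:9](C#N)[C:2](=[O:6])[C:1](=[O:7])[O:10]1>>CCC[C:3]([C:9](C#N)=[C:2]=[O:6])=[O:10].[C-:1]#[O+:7]`. As drawn, from left to right, this step is a loss of carbon monoxide from a furan-2,3-dione to an alpha-oxoketene.

The starting molecule is a five-membered ring of C3, C9, C2, C1 and O10. C3 and C9 share the ring's double bond. C2 is a ketone carbon carrying O6 and bonded to C9. C1 is a second carbonyl carbon carrying O7, and it stands between C2 and the ring oxygen O10. Two bonds break, O10-C1 and C1-C2, and these are the two bonds that hold C1 in the ring. C1 leaves with O7 as carbon monoxide, and C1-O7 rises to a triple bond. The other product is an open chain. O10-C3 rises to a double bond, and C3 is now a ketone carbon carrying the propyl group. C9-C3 drops to a single bond. C2-C9 rises to a double bond, and C2 is now the ketene carbon between C9 and O6.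

The level is B3LYP-D3(BJ)/def2-SVP throughout, and the kind of energy is electronic; every barrier is taken from the reactant at its lowest located minimum; the structures are the gas-phase ones throughout, and a solvent model is laid on them in single-point calculations. This step's barrier is 32.1 kcal/mol in a conductor-like polarizable continuum model of acetonitrile and 33.9 kcal/mol in the SMD (solvation model based on density) continuum model of acetonitrile, a shift of +1.8 kcal/mol with the change of model. Among the steps counted for the class, 368 in all, the barrier shifts by a median of +1.2 kcal/mol, in eight of ten steps by +0.9 kcal/mol to +1.5 kcal/mol; this step, itself counted, lies above that span. As for a further step of this class, its barrier in the conductor-like model of acetonitrile plus 1.2 kcal/mol stands for the one in the SMD model of acetonitrile; the margin on that is 0.3 kcal/mol, the span's greatest distance from the median; the margin tells how well the one model's barrier can stand in for the other's, nothing on either model's accuracy. Taking this step as the case, 32.1 kcal/mol plus 1.2 kcal/mol is 33.3 kcal/mol; in the SMD model of acetonitrile the calculation finds 33.9 kcal/mol, a distance of 0.6 kcal/mol, outside the margin; had nothing been added, 1.8 kcal/mol would lie between the two.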